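`[CH:3]#[CH:9].Clc1ccccc1[S:6][OH:2]`

Note to self, start at the reacting atoms. S6 carries O2, with H2 on that oxygen, and an aryl ring; the ring carbon next to the one bonded to sulfur bears a chlorine. C3 and C9 each carry one hydrogen and are bonded to each other, with no other group on either. The step as drawn: `[CH:3]#[CH:9].Clc1ccccc1[S:6][OH:2]>>Clc1ccccc1[S@@:6]([CH:9]=[CH2:3])=[O:2]`. As drawn, from left to right, this step is a syn addition of a sulfenic acid to an alkyne over five centres, giving the vinyl sulfoxide.

On the left stand two separate molecules: ethyne, with C3 and C9 joined by a triple bond, and the sulfenic acid, with a single bond from sulfur to oxygen. On the right stands one molecule, the vinyl sulfoxide. Two bonds are new on that side. C9-S6 forms between an alkyne carbon and sulfur, and C3-H2 forms at the other alkyne carbon. O2-H2 breaks: H2 leaves O2 and passes to C3. C3-C9 drops to a double bond. In the product, sulfur is drawn with a double bond to oxygen, and S6 is a stereocentre with one configuration shown. C9 bears S6 and one hydrogen, and C3 is a methylene end, holding the former H2 and its original hydrogen.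

One set of geometries, optimised at B3LYP-D3(BJ)/def2-SVP, serves both levels; the energies are electronic, in the gas phase; reaction energies are differences between the separate, relaxed molecules of the two sides. From M06-2X/def2-TZVP to ωB97M-V/def2-TZVP this step's reaction energy goes from -27.5 kcal/mol to -30.3 kcal/mol: the reaction energy shifts by -2.8 kcal/mol. For this class (339 counted steps), shifts run from -3.4 kcal/mol to -2.5 kcal/mol in eight cases of ten, with a median of -2.9 kcal/mol; among those counted, this step lies inside that span. For a further step in this class, take 2.9 kcal/mol off the value at M06-2X/def2-TZVP, and the result estimates that step's reaction energy at ωB97M-V/def2-TZVP, give or take 0.5 kcal/mol (how far that span reaches from its median); such a margin covers the move from one level to the other and says nothing of the error left at the second. On this step: -27.5 kcal/mol less 2.9 kcal/mol gives -30.4 kcal/mol, where ωB97M-V/def2-TZVP gives -30.3 kcal/mol; the difference, 0.1 kcal/mol, is inside the margin; if the 2.9 kcal/mol is left out, the gap comes to 2.8 kcal/mol.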